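Bonds to make and break, by atom label, for this step: `c1coc(-c2cc[n:8][c:9]([N:6]=[N+:4]=[N-:2])c2)c1>>c1coc(-c2cc[n:8]3[n:2][n:4][n:6][c:9]3c2)c1`. As drawn, from left to right, this step is an azide-tetrazole ring closure. N8-N2 is the new bond on the product side. As drawn, no atom-to-atom link of the reactant is gone.

The left side is a pyridine ring with two substituents. An azide chain stands on C9, the ring carbon next to N8. A furan ring, five-membered with one oxygen, is joined through its carbon next to that oxygen to the pyridine carbon para to N8. The chain runs from C9 through N6 and the central N4 to the terminal N2, drawn with a formal plus on N4 and a formal minus on N2. N8 carries no substituent: its two neighbours are C9 and a ring carbon bearing hydrogen.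

The right side is a fused bicycle with no formal charges. Its five-membered ring holds N8, N2, N4, N6 and C9, four nitrogens and one carbon, and it shares N8 and C9 with the six-membered ring. N8 now has three neighbours: C9, N2 and that ring carbon. N2, the chain end on the left, has two: N4 and N8.

The energies are electronic, in the gas phase; the two levels differ in how the energy is computed, not in the structures: the geometries are those of B3LYP-D3(BJ)/def2-SVP; a reaction energy is the difference between the reactant and the product, each at its lowest located minimum. At B3LYP/def2-SVP this step's reaction energy is 1.9 kcal/mol; at B3LYP-D3(BJ)/def2-SVP it is 1.1 kcal/mol; that is a shift of -0.8 kcal/mol. Among the 401 steps counted for this class, the shift has a median of -0.8 kcal/mol, eight of ten from -1.2 kcal/mol to -0.3 kcal/mol; this step is among those counted and lies inside that span. For a further step of this class, its reaction energy at B3LYP/def2-SVP less 0.8 kcal/mol stands for the one at B3LYP-D3(BJ)/def2-SVP, usually to within 0.5 kcal/mol, that span's farthest reach from its median; it is the shift's spread that the margin measures: how near either level comes to the true value is another matter. Worked on this step, 1.9 kcal/mol less 0.8 kcal/mol makes 1.1 kcal/mol: the value at B3LYP-D3(BJ)/def2-SVP, to the tenth.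

How often such an estimate holds was counted on some computed cases of the class; for further cases it may hold less often.

For steps of this kind the more reliable ωB97M-V/def2-TZVP puts the reaction energy about 6 kcal/mol lower than B3LYP-D3(BJ)/def2-SVP does, which would make it about -5 kcal/mol for this step. In electronic energy the step is therefore downhill, not uphill.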